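Look at the reaction as drawn: `[CH:5]#[N+:8][CH2-:2].C[C:3](C1CC1)=[CH2:1]>>C[C@@:3]1(C2CC2)[CH2:2][N:8]=[CH:5][CH2:1]1`. As drawn, from left to right, this step is a 1,3-dipolar cycloaddition of a nitrile ylide to an alkene.

What sits at the reacting atoms, as you read them off the drawing? Take the nitrile ylide `[CH:5]#[N+:8][CH2-:2]` from end to end. C5 is a terminal carbon with one hydrogen, joined to N8 by a triple bond as drawn. N8 carries the formal positive charge and has no substituent beyond its two carbons. C2 is a methylene end and carries the formal negative charge. Hydrogen is all that C5 and C2 bear. Now turn to the alkene `[CH2:1]=[C:3](C)C1CC1`. C1 is a methylene end with two hydrogens. And its partner across the double bond? C3 bears a methyl group and a cyclopropyl group, and it has no hydrogen.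

Which bonds change? Two bonds form, and each joins an end of the ylide to an alkene carbon. C5-C1 forms between the terminal carbon of the ylide and the methylene end of the alkene. C2-C3 forms between the methylene end of the ylide and the substituted alkene carbon. C1-C3 drops to a single bond.

What is new in the product `C[C@:3]1(C2CC2)[CH2:1][CH:5]=[N:8][CH2:2]1`? You now have a five-membered ring with one nitrogen in it, closed by the two new bonds. It holds a carbon-nitrogen double bond where the ylide was drawn with a triple bond, and it carries no formal charges. C3 is now a quaternary stereocentre, bearing the methyl group and the cyclopropyl group beside its two ring bonds.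

Electronic energies in the gas phase, barriers from the separated molecules; both levels on geometries from B3LYP-D3(BJ)/def2-SVP. From B3LYP-D3(BJ)/def2-SVP to ωB97M-V/def2-TZVP this step's barrier goes from 7.6 kcal/mol to 10.5 kcal/mol: by +2.9 kcal/mol. Among the 102 steps of its class computed alike the median move is +2.7 kcal/mol; between +2.2 kcal/mol and +3.2 kcal/mol lie eight of ten: this step lies inside that span. What to allow for on a next step of this class computed alike: 0.5 kcal/mol around the barrier at B3LYP-D3(BJ)/def2-SVP with the class's median added, as in eight of ten or more of these steps. On this step itself 7.6 kcal/mol with the median added gives 10.3 kcal/mol, 0.2 kcal/mol from the 10.5 kcal/mol at ωB97M-V/def2-TZVP: within that allowance.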